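We begin at the reactant end of the path, where every bond still stands as drawn: `c1ccc([N-:3][N+:8]#[CH:2])cc1.C[C:9]#[C:4]c1ccoc1>>C[c:9]1[cH:2][n:8][n:3](-c2ccccc2)[c:4]1-c1ccoc1`. On the left of our board is `[CH:2]#[N+:8][N-:3]c1ccccc1`. Its chain runs through three atoms: C2 carries a hydrogen and is triply bonded to N8, N8 is bonded to N3, and N3 carries the phenyl group. The drawing puts a formal positive charge on N8 and a formal negative charge on N3. Beside it is `C[C:9]#[C:4]c1ccoc1`, where a triple bond joins C9 and C4, C9 carries a methyl group and C4 carries a furan ring. The step drawn here, read from left to right, is a 1,3-dipolar cycloaddition of a nitrile imine to an alkyne.

Let us take our time and read off what the drawing demands. Two bonds form, C2-C9 and N3-C4. Each end of the chain meets one carbon of the triple bond: C2 goes to C9, and N3 goes to C4. The product on the right carries a ring of five atoms. Walking round it, we meet C9, C2, N8, N3 and C4, and then we are back at C9. C2 keeps its hydrogen, N3 its phenyl group, C4 its furan ring and C9 its methyl group. Neither of the two drawn triple bonds remains on the right.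

Now we agree on our terms for this board. Unless something else is named, barriers are counted from the complex of the two partners and given in electronic energy, in the gas phase, at B3LYP-D3(BJ)/def2-SVP. By bond order is meant the Wiberg bond order in the IAO basis, by charge the IAO charge.

Where on this path does the transition state lie? 13% of the stretch of the path in which the bonds change lies before the transition state. In the calculation the climb to it is a barrier that comes to 12.2 kcal/mol above the complex of the two partners, in electronic energy at B3LYP-D3(BJ)/def2-SVP in the gas phase. Right beside that we write a barrier that comes to 15.1 kcal/mol above the complex of the two partners, in electronic energy at ωB97M-V/def2-TZVP//B3LYP-D3(BJ)/def2-SVP in the gas phase.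

How far have the bond changes come at that saddle point? Judged by how far the bond changes have come at the transition state, 14% on average (under 40% early, over 60% late), the transition state is early; the per cent of the stretch says where it lies on the way, which is another measure.

Do C2-C9 and N3-C4 change together, or one after the other? Along the path C2-C9 changes before N3-C4. C2-C9 reaches half of its change at 30% of the stretch of the path in which the bonds change, and N3-C4 reaches half of its change at 62% of that stretch. Along the path the bonds change in one stage.

Let us walk on along the path and put a finger on C2 and C9, then on N3 and C4. 49% into the stretch of the path in which the bonds change, the electronic energy at B3LYP-D3(BJ)/def2-SVP in the gas phase stands at 19.5 kcal/mol below the complex of the two partners; C2-C9 is 1.52 Å long (bond order 1.01), N3-C4 is 2.35 Å long (0.42).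

We stay with the same four atoms, C2, C9, N3 and C4, and walk on again. 99% into that stretch the energy stands at -75.4 kcal/mol; C2-C9 is 1.43 Å long (bond order 1.26), N3-C4 is 1.43 Å long (1.13). At 99% of that stretch the path is not yet at its end: the energy there lies 19.1 kcal/mol above the minimum at the product end of the path. The calculation gives for the step a reaction energy of -94.5 kcal/mol between the minima at the two ends of the path, in electronic energy at B3LYP-D3(BJ)/def2-SVP in the gas phase.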